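`O=[c:4]1[o:3][n:7][c:8](-[c:2]2ccco2)[o:5]1>>O=[C:4]=[O:3].c1co[c:2]([N:7]=[C:8]=[O:5])c1`

`O=[c:4]1[o:3][n:7][c:8](-[c:2]2ccccn2)[o:5]1>>O=[C:4]=[O:3].c1cc[c:2]([N:7]=[C:8]=[O:5])nc1`

The pair shown is made of two reactions of a single class: from left to right as drawn, a loss of carbon dioxide from a dioxazolone to an isocyanate (the Lossen type) each time.

The single change between the two structures is the group on C8: a five-membered furan ring in the 2-furyl member, a six-membered pyridine ring in the 2-pyridyl member. On the left-hand side of each reaction stands one molecule, a dioxazolone, whose five-membered ring runs C4, O3, N7, C8, O5 and closes back to C4, with a carbonyl oxygen on C4. On the right-hand side stand two molecules: carbon dioxide, which holds C4 and O3, and an isocyanate, which holds N7, C8, O5 and the group. For both members the right-hand side has one new bond, C2-N7, and three bonds are gone: C2-C8, N7-O3 and C4-O5. C8-O5 rises to a double bond, and O3-C4 rises to a double bond. The group is bonded through its ring atom C2, itself one of the atoms whose bonds change: on the left-hand side C2 stands on C8, on the right-hand side on N7. Next to C2 in the group lie one ring carbon and the ring heteroatom, an oxygen in the 2-furyl member and a nitrogen in the 2-pyridyl member; the remaining ring atoms lie further off.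

The structures of reactants and products were optimised once, in the gas phase, and both media use them; which member has the lower, that is the more negative, reaction energy is said only for differences above 1.0 kcal/mol; for both members the reaction energy is taken between the separate, relaxed molecules of the two sides, right-hand side less left-hand side; what is compared throughout is the electronic reaction energy at B3LYP-D3(BJ)/def2-SVP.

Taken in the gas phase, the reaction energy is -43.0 kcal/mol in the 2-furyl member's case and -47.1 kcal/mol in the 2-pyridyl member's, so that the 2-pyridyl member lies 4.1 kcal/mol lower.

The 2-furyl member has a reaction energy of -41.8 kcal/mol in a conductor-like polarizable continuum model of toluene, the 2-pyridyl member one of -45.9 kcal/mol; the difference comes to 4.1 kcal/mol, and the lower value belongs to the 2-pyridyl member.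

The difference, the 2-pyridyl member's reaction energy less the 2-furyl member's, is what a formal exchange would cost or give: the 2-pyridyl member's reaction forwards together with the 2-furyl member's backwards.

Between the gas phase and the conductor-like model of toluene the shifts in reaction energy are +1.2 kcal/mol for the 2-furyl member, +1.2 kcal/mol for the 2-pyridyl member: the difference stays at -4.1 kcal/mol, the same to the tenth.

In this class, where 269 pairs of 190 reactions are counted, the median sizes are 0.6 kcal/mol for the shift of a reaction energy and 0.1 kcal/mol for the change of a difference; in eight pairs out of ten the change stays at 0.3 kcal/mol or less; of 104 pairs with a lower member in the gas phase, that member is still the lower in the conductor-like model of toluene in 100, the other one in none, and the call is too close in 4; this pair is part of that count.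

For a pair of the class that was not counted, take the difference as it stands in the gas phase and use that value in the conductor-like model of toluene: eight pairs out of ten stay within 0.3 kcal/mol; of the 104 ranked pairs the ranking survives in 100; one reaction energy alone shifts by 0.6 kcal/mol in the median, at least double the 0.1 kcal/mol of a difference; what is measured is the change of medium, not the error of the continuum model.

In this pair the difference is the same to the tenth at both settings, within the rule's 0.3 kcal/mol; the 2-pyridyl member stays the lower member, in the gas phase and in the conductor-like model of toluene.

How often such an estimate holds was counted on some computed cases of the class; for further cases it may hold less often.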